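In `COC(=O)C[C:2]#[N+:7][N-:3]/[C:9](C)=[N:1]/C(C)C>>COC(=O)C[c:2]1[n:7][n:3][c:9](C)[n:1]1C(C)C`, C2 carries a methylene group, and that methylene group links it to a methyl ester group. The ester group sits one carbon away from C2. N1 carries an isopropyl group, and C9, bonded to both N1 and N3, carries a methyl group. As drawn, N7 stands between C2 and N3: C2 is triply bonded to N7, which bears the formal positive charge, and N3 bears the formal negative charge. C9-N1 is drawn as a double bond and N3-C9 as a single bond. As drawn, from left to right, this step is a ring closure of an N-imidoyl nitrile imine to a 4H-1,2,4-triazole. The product, `COC(=O)C[c:2]1[n:7][n:3][c:9](C)[n:1]1C(C)C`, contains a five-membered ring. Its members are C2, N7, N3, C9 and N1, and the methylene, isopropyl and methyl groups stay on the atoms that carried them. The open chain of the reactant runs through the same five atoms, with C2 at one terminus and N1 at the other. C2-N1 is the new bond, and it closes the ring. N3-C9 gains double-bond character, while C2-N7 drops from a triple to a double bond and C9-N1 from a double to a single bond in the Kekulé form of the aromatic ring.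

What the drawing leaves open is the course of the path. Unless something else is named, barriers are counted from the minimum at the reactant end of the path and given in electronic energy, in the gas phase, at B3LYP-D3(BJ)/def2-SVP. By bond order is meant the Wiberg bond order in the IAO basis. Where does the transition state lie? The transition state is reached at 11% of the stretch of the path in which the bonds change. Then the atoms to look at are C2 and N1, the two ends of the new bond. 11% into the stretch of the path in which the bonds change, the electronic energy at B3LYP-D3(BJ)/def2-SVP in the gas phase stands at 2.4 kcal/mol above the minimum at the reactant end of the path; C2-N1 is 2.52 Å long (bond order 0.17). How high is the climb? The calculation gives a 2.4 kcal/mol barrier at B3LYP-D3(BJ)/def2-SVP in the gas phase, in electronic energy, above the minimum at the reactant end of the path. Beside it stands a 1.7 kcal/mol barrier at ωB97M-V/def2-TZVP//B3LYP-D3(BJ)/def2-SVP in the gas phase, in electronic energy, above the minimum at the reactant end of the path. How far has the forming bond come at the transition state? At the transition state the forming bond stands at 9% of its change in bond order; under 40% counts as early and over 60% as late, so it is early; the per cent of the stretch measures something else, the place on the way. The path runs in one stage. Then the bond to look at is again C2-N1. 50% into the stretch of the path in which the bonds change, the electronic energy at B3LYP-D3(BJ)/def2-SVP in the gas phase stands at 4.2 kcal/mol below the minimum at the reactant end of the path; C2-N1 is 2.07 Å long (bond order 0.53). At 50% of that stretch the path is not yet at its end: the energy there lies 54.4 kcal/mol above the minimum at the product end of the path. The calculation finds a reaction energy of -58.6 kcal/mol at B3LYP-D3(BJ)/def2-SVP in the gas phase, in electronic energy, between the minima at the two ends of the path. On the same geometries the more reliable ωB97M-V/def2-TZVP gives this step a reaction energy of -66.1 kcal/mol.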